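`COC(=O)c1cccc[c:3]1[O:2][C:9](SC)=[S:4]`

The reactant end of the path holds a single molecule built on a benzene ring. One ring carbon carries an ester group, and its neighbour, C3, carries the oxygen O2. O2 links C3 to C9, a carbon that also bears a methylthio group and a double bond to the sulfur S4. The reaction as drawn is `COC(=O)c1cccc[c:3]1[O:2][C:9](SC)=[S:4]>>COC(=O)c1cccc[c:3]1[S:4][C:9](SC)=[O:2]`. As drawn, from left to right, this step is a 1,3 shift of an aryl group from oxygen to sulfur in O-aryl thiono compounds.

Reading the two sides atom by atom, C3-S4 forms and C3-O2 breaks. O2-C9 rises to a double bond and C9-S4 drops to a single bond, each as drawn. S4 is bound only to C9 on the left and to both C3 and C9 on the right; O2 is bound to both C3 and C9 on the left and only to C9 on the right. In the reactant, C3 and S4 are three bonds apart, along C3-O2, O2-C9 and C9-S4. At the product end the ring is bound through S4, and O2 is the doubly bound atom on C9. The ring, the ester group and the methylthio group are drawn alike on both sides; the drawn change is confined to the chain of atoms from C3 to S4. The structures alone leave open how high the path climbs, where its transition state lies and how much energy separates its two ends.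

Unless the sentence names something else, read every energy as electronic energy at B3LYP-D3(BJ)/def2-SVP in the gas phase and every barrier as measured from the minimum at the reactant end of the path. By bond order is meant the Wiberg bond order in the IAO basis. Along the path the atoms to watch are C3 and its two partners, S4 and O2. Once 24% of the stretch of the path in which the bonds change lies behind, the electronic energy at B3LYP-D3(BJ)/def2-SVP in the gas phase has come to 28.2 kcal/mol above the minimum at the reactant end of the path; C3-S4 measures 2.41 Å (bond order 0.22), C3-O2 measures 1.55 Å (0.81).

Where does the transition state lie? 50% of the stretch of the path in which the bonds change lies before the transition state. How high does it stand? The calculation gives a 39.3 kcal/mol barrier at B3LYP-D3(BJ)/def2-SVP in the gas phase, in electronic energy, above the minimum at the reactant end of the path, with a 39.9 kcal/mol barrier at ωB97M-V/def2-TZVP//B3LYP-D3(BJ)/def2-SVP in the gas phase, in electronic energy, above the minimum at the reactant end of the path beside it. How far have the forming and breaking bonds come there? At the transition state the two forming and breaking bonds stand, on average, at 54% of their change in bond order; under 40% counts as early and over 60% as late, so it is central; the per cent of the stretch measures something else, the place on the way. The path runs in one stage.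

Beyond the transition state, the same three atoms stay in view: C3, S4 and O2. Once 76% of the stretch of the path in which the bonds change lies behind, the electronic energy at B3LYP-D3(BJ)/def2-SVP in the gas phase has come to 28.2 kcal/mol above the minimum at the reactant end of the path; C3-S4 measures 2.08 Å (bond order 0.87), C3-O2 measures 2.08 Å (0.14). From the point at 76% of that stretch the energy has 38.4 kcal/mol yet to fall to the minimum at the product end of the path. The step as drawn carries a reaction energy of -10.2 kcal/mol at B3LYP-D3(BJ)/def2-SVP in the gas phase, in electronic energy, between the minima at the two ends of the path.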